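How high is the climb in `C[C@H:1]1[C:9](=[O:8])[CH2:4][CH:6]=[C:2]1c1ccoc1>>C/[CH:1]=[C:2](/c1ccoc1)[CH:6]=[CH2:4].[C-:9]#[O+:8]`, and what does the top of it look like?

Seeing only the structures, the forecaster reasoned that this step should be costly. It argued that two strong single bonds to a carbonyl carbon must be broken, and that the only gains would be diene conjugation and a very stable leaving fragment.

Let us read the drawing slowly, atom by atom. The left-hand molecule is a five-membered ring ketone. C9 is the carbonyl carbon, double-bonded to O8 and joined in the ring to C1 and to C4. C1 bears a methyl group and is bonded to C2, and C2 bears the furyl group. C4 is a methylene bonded to C6, and C6 is double-bonded to C2. On the right, C1-C9 and C4-C9 break, C9 and O8 leave as carbon monoxide with C9-O8 rising to a triple bond, and the four remaining carbons make a diene: C1-C2 rises to a double bond, C6-C4 rises to a double bond, and C2-C6 drops to a single bond.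

As drawn, from left to right, this step is a cheletropic loss of carbon monoxide from a cyclic ketone to a diene.

Now follow the forecaster a little further. The forecaster expected the two breaking bonds to differ. It reasoned that any radical or cationic character developing at C1 should be stabilized by the methyl group and by allylic overlap with C2. It mistakenly held that C4 would have neither aid, as a methylene next to a plain alkene carbon, when in fact C4 is allylic too and lacks only the methyl group. The forecaster concluded that C1-C9 should be the more advanced bond and should stand longer than C4-C9 at the saddle point. For the height of the climb, the forecaster judged that the furyl group conjugating into the emerging diene should ease the barrier, and that the cost of cleaving two bonds would still set its size. The forecaster inferred that the gains from the diene and from carbon monoxide would arrive late. It expected the saddle point to sit roughly midway, with both bonds substantially broken and neither completely gone.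

Now we can turn to the calculation. Energies are given in electronic energy at ωB97M-V/def2-TZVP//B3LYP-D3(BJ)/def2-SVP in the gas phase, unless something else is named, and a barrier is counted from the minimum at the reactant end of the path. Start with the overall balance of the step, which is a reaction energy of 24.7 kcal/mol in electronic energy between the minima at the two ends of the path at ωB97M-V/def2-TZVP//B3LYP-D3(BJ)/def2-SVP in the gas phase. The climb itself comes to a barrier of 59.3 kcal/mol in electronic energy above the minimum at the reactant end of the path at ωB97M-V/def2-TZVP//B3LYP-D3(BJ)/def2-SVP in the gas phase. The blind forecast of 47.0 kcal/mol for the barrier in electronic energy above the minimum at the reactant end of the path at ωB97M-V/def2-TZVP//B3LYP-D3(BJ)/def2-SVP in the gas phase lies 12.3 kcal/mol under the calculated value.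

Next, the stretching of the ring bonds. The bond from C9 to C1 shows a C1-C9 distance of 1.54 Å at the reactant end of the path and then a C1-C9 distance of 1.99 Å at the transition state. The forecast of 2.25 Å for C1-C9 is 0.26 Å longer than the calculated value. Across the ring, the bond from C9 to C4 shows a C4-C9 distance of 1.53 Å at the reactant end of the path and then a C4-C9 distance of 2.29 Å at the transition state. The forecast of 2.05 Å for C4-C9 is 0.24 Å shorter than the calculated value.

Lengths are one measure of a stretched bond, and bond orders are another. The charges are IAO charges and the bond orders are of Wiberg's kind, in the IAO basis, at B3LYP-D3(BJ)/def2-SVP. Set side by side, the bond order of C1-C9 at the transition state, 0.47, is larger than that of C4-C9, 0.32. As a share of the whole change, C1-C9 has made 51% of its change in bond order at the transition state, and C4-C9 has made 67% of its change in bond order. C4-C9 is further along than C1-C9 at the transition state. Among the ring carbons, the remaining bonds show a C1-C2 bond order of 1.29 at the transition state, a C6-C4 bond order of 1.50 and a C2-C6 bond order of 1.35. The departing pair shows a C9-O8 bond order of 2.24. C9 itself carries 0.39 e on C9 at the reactant end of the path and then 0.20 e on C9 at the transition state.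

That leaves the position of the saddle point along the path. The two breaking bonds have made 59% of their change in bond order on average. The blind forecast that the transition state would be central holds: this is a central transition state.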